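What could the forecaster see, and what was hidden? I start there. It saw the two drawn structures, the list of bonds that change, the method and the medium. It saw no energy, no length, no frequency.

I look at the same drawings myself. The reactant is `[CH:2]#[C:6][C@@H:7]1[NH:5][CH2:1]1`. It is a three-membered ring made of C7, N5 and C1, and C7 carries an ethynyl group, C6 and then the terminal C2. The product is `[CH:2]1=[C:6]=[CH:7][NH:5][CH2:1]1`. It is a five-membered ring, and C6 now stands between two double bonds. I write the whole step as `[CH:2]#[C:6][C@@H:7]1[NH:5][CH2:1]1>>[CH:2]1=[C:6]=[CH:7][NH:5][CH2:1]1`. What has to happen? C7-C1 breaks. C2-C1 forms. The methylene carbon C1 leaves C7 and arrives at C2. N5 stays joined to C1 and to C7 on both sides of the arrow. The atoms that take part are C1, C7, C6 and C2.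

Now the forecaster's line of thought. The forecaster pictured a shift of a saturated carbon across the alkyne. It reasoned that the small ring would give something back on opening. It thought the product would be a badly bent cumulated system, so the balance of the two ends should be about even or somewhat against the product. The forecaster argued that overlap between the moving carbon and the alkyne terminus would be poor in so compact an arrangement. It expected the alkyne to have to bend to accept the new bond. From this it concluded that the climb should be hard, and it committed to one value for it. The forecaster assumed that the lone pair on N5 could support C7 as the old bond stretched. It therefore expected the old bond to be stretched past a normal single bond, and the new bond was expected to be the longer of the pair. The forecaster judged that intermediate lengths and a costly product should put the saddle point about midway.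

That is the forecast. Now I go to the calculation, one question at a time.

What does the saddle point look like? The reacting atoms form a ring of four atoms there. The optimised structure has a single imaginary frequency of 567i cm-1. I take the new bond and find a C2-C1 distance of 1.98 Å at the transition state. The forecast of 2.20 Å for C2-C1 came out 0.22 Å too long. For reference, the finished bond shows a C2-C1 distance of 1.51 Å at the product end of the path.

Then the old bond. It starts with a C7-C1 distance of 1.50 Å at the reactant end of the path. At the top of the path I read a C7-C1 distance of 1.81 Å at the transition state. On this length, the forecast of 2.00 Å for C7-C1 came out 0.19 Å too long.

How does the motion at the top divide between the two? Of the stretching of the two forming and breaking bonds in the imaginary mode, C2-C1 makes up 71%. Of the stretching of the two forming and breaking bonds in the imaginary mode, C7-C1 makes up 29%.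

How high is the climb? I need a convention here: energies are given in electronic energy at M06-2X/def2-TZVP//B3LYP-D3(BJ)/def2-SVP in the gas phase, unless something else is named, and a barrier is counted from the minimum at the reactant end of the path. The two ends of the path are separated by a reaction energy in electronic energy between the minima at the two ends of the path at M06-2X/def2-TZVP//B3LYP-D3(BJ)/def2-SVP in the gas phase that comes to 11.5 kcal/mol. The step itself has a barrier in electronic energy above the minimum at the reactant end of the path at M06-2X/def2-TZVP//B3LYP-D3(BJ)/def2-SVP in the gas phase that comes to 74.9 kcal/mol. As to that height, the blind forecast of 44.0 kcal/mol for the barrier in electronic energy above the minimum at the reactant end of the path at M06-2X/def2-TZVP//B3LYP-D3(BJ)/def2-SVP in the gas phase came out 30.9 kcal/mol too low.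

How far have the bonds come at the top? One more convention: bond orders are Wiberg bond orders in the IAO basis and charges are IAO charges, at B3LYP-D3(BJ)/def2-SVP. The calculation finds a bond order of 0.42 for C2-C1 at the transition state and a bond order of 0.39 for C7-C1. C2-C1 stands at 38% of its change in bond order. C7-C1 stands at 60% of its change in bond order. On average the two forming and breaking bonds stand at 49% of their change in bond order. I also note a synchronicity of 0.78 at the transition state, and along the path the bonds change in one stage.

Where does that place the saddle point on the path? The blind forecast that the transition state would be central holds: the transition state is central.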